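The bonds to be made and broken can be read from the labels of `CN(C)C(=O)[C@H:2]([CH3:1])[Se@:4](C)=[O:8]>>CN(C)C(=O)[CH:2]=[CH2:1].C[Se:4][OH:8]`. The step drawn here, read from left to right, is a selenoxide syn elimination. One bond has to be made, H1-O8, and two have to be broken, H1-C1 and C2-Se4. In the same step C1-C2 rises to a double bond and Se4-O8 drops to a single bond.

The reactant is `[CH3:1][C@@H:2](C(=O)N(C)C)[Se@:4](C)=[O:8]`, and it is worth reading outward from the selenium. Se4 carries three groups as drawn: a methyl group, O8 on a drawn double bond, and C2. C2 carries a hydrogen, C1 and the carbonyl carbon of a dimethylamide group. C1 is a plain methyl carbon, and H1 is one of its three hydrogens. O8 is bonded to Se4 alone in the reactant. Both C2 and Se4 are drawn as stereocentres. The dimethylamide group takes no part in the bond changes, and neither does the methyl group on Se4.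

Walking from H1 through C1, C2 and Se4 leads to O8, so the hydrogen that leaves carbon and the oxygen that takes it stand at the two ends of one chain. At the saddle point the reacting atoms form a ring of five atoms, and the amide carbonyl group there is s-cis to the forming C1-C2 double bond.

Two molecules come out. The amide `[CH2:1]=[CH:2]C(=O)N(C)C` has the new double bond C1-C2: C1 is a methylene end, and C2 bears one hydrogen and the amide carbonyl. The selenium compound `C[Se:4][OH:8]` has the new H1-O8 bond: O8 is a hydroxyl oxygen, and Se4 bears the methyl group and O8.

Both barriers are electronic energies in the gas phase, counted from the reactant at its lowest located minimum, on geometries from B3LYP-D3(BJ)/def2-SVP. The barrier of this step: 27.6 kcal/mol at M06-2X/def2-TZVP; 28.3 kcal/mol at ωB97M-V/def2-TZVP; the move, +0.7 kcal/mol. Eight of ten of the 57 steps of its class computed alike show a move between +0.4 kcal/mol and +1.1 kcal/mol, with a median of +0.8 kcal/mol: this step lies inside that span. The barrier at M06-2X/def2-TZVP with the class's median added came within 0.4 kcal/mol of the barrier at ωB97M-V/def2-TZVP in eight of ten or more of these steps: allow for as much on a next step of the class. For this step too the sum came within the allowance: 28.4 kcal/mol, 0.1 kcal/mol from its barrier at ωB97M-V/def2-TZVP; without the median added the miss is 0.7 kcal/mol; this step is itself among the 57 steps counted.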